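I start with the chain as drawn, `C=[N:9][N:8]=[C:5]=NO`. C5 carries two double bonds, one to N8 and one to the nitrogen that bears the hydroxyl group. N8 is singly bonded to N9. N9 is doubly bonded to a terminal methylene carbon. That is the whole skeleton: an open chain, no ring anywhere.

Now the product, `[H]/[O+]=N/[C:5]1=[N:8][N:9]1[CH2-]`. C5, N8 and N9 sit in a ring of three atoms as drawn. The methylene carbon hangs on N9 and bears a formal negative charge. The oxygen bears a formal positive charge. What has to happen? N9-C5 forms. N9 and C5 are both neighbours of N8, so the new link closes over N8. At the saddle point the reacting atoms form a ring of three atoms. One step, one new bond. I commit to that.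

I need an energy scale. For everything below, the level is B3LYP-D3(BJ)/def2-SVP in the gas phase and the energies are given in electronic energy, unless something else is named; a barrier is counted from the minimum at the reactant end of the path. The saddle point and the minima on both sides were optimised there, and each further level is a single point on those structures.

How high is the climb on the geometry's own level? The computed value is a 40.2 kcal/mol barrier in electronic energy above the minimum at the reactant end of the path at B3LYP-D3(BJ)/def2-SVP in the gas phase. And where does the ring land against the open chain? I get a 28.3 kcal/mol reaction energy in electronic energy between the minima at the two ends of the path at B3LYP-D3(BJ)/def2-SVP in the gas phase.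

What does the dispersion term do here? I take it away and find a 40.3 kcal/mol barrier in electronic energy above the minimum at the reactant end of the path at B3LYP/def2-SVP//B3LYP-D3(BJ)/def2-SVP in the gas phase. Put as a shift, at B3LYP-D3(BJ)/def2-SVP, in electronic energy, the D3(BJ) dispersion term moves the barrier, counted from the minimum at the reactant end of the path, by 0.1 kcal/mol, which counts as about the same.

Next level. What does it return for the same saddle point? The single points yield a 39.7 kcal/mol barrier in electronic energy above the minimum at the reactant end of the path at M06-2X/def2-TZVP//B3LYP-D3(BJ)/def2-SVP in the gas phase. For the two ends they yield a 25.9 kcal/mol reaction energy in electronic energy between the minima at the two ends of the path at M06-2X/def2-TZVP//B3LYP-D3(BJ)/def2-SVP in the gas phase. As for the shift, going from B3LYP-D3(BJ)/def2-SVP to M06-2X/def2-TZVP//B3LYP-D3(BJ)/def2-SVP, in electronic energy in the gas phase, moves the barrier, counted from the minimum at the reactant end of the path, by 0.5 kcal/mol, which counts as about the same.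

One level remains. The single points there come to a 40.1 kcal/mol barrier in electronic energy above the minimum at the reactant end of the path at ωB97M-V/def2-TZVP//B3LYP-D3(BJ)/def2-SVP in the gas phase. The ends of the path come with a 28.3 kcal/mol reaction energy in electronic energy between the minima at the two ends of the path at ωB97M-V/def2-TZVP//B3LYP-D3(BJ)/def2-SVP in the gas phase. Against the geometry's own level, going from B3LYP-D3(BJ)/def2-SVP to ωB97M-V/def2-TZVP//B3LYP-D3(BJ)/def2-SVP, in electronic energy in the gas phase, moves the barrier, counted from the minimum at the reactant end of the path, by 0.1 kcal/mol, which counts as about the same.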